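On the board we have `F[C:3](F)(F)[C:1](=[O:2])[N:4]([CH3:6])[C@@H:7](c1ccccc1)[C:5]#CCN1CCCC1`. We start at the far end of the trifluoromethyl group, at the fluorines on C3, and step along C3-C1 to the carbonyl carbon C1, which carries O2. From C1 the next bond is C1-N4, and this is the bond that moves. No bond forms or breaks: this is a rotation about the carbon-nitrogen bond of a tertiary amide. N4 carries the methyl carbon C6 and the carbon C7. C7 bears a hydrogen, a phenyl ring and the alkyne carbon C5, and past the triple bond a methylene leads to the nitrogen of a pyrrolidine ring. The start and the end are drawn alike, and what separates them is how the two ends of C1-N4 turn against each other: O2 and C3 on one side of the bond, C6 and C7 on the other. The side of O2 is held by C7 at the start and by C6 at the end. OrbMol v2 (a neural network potential) provided the energies and coordinates.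

The drawing leaves several questions open. How far do the torsion angles around C1-N4 travel? Does C1-N4 stretch at the saddle point, and do C1-O2 and C1-C3 answer? Does N4 fold as the bond turns? Does the neighbouring bond N4-C7 stay still, or does the phenyl-bearing carbon swing along? And what does the whole motion cost?

We take the torsion angles first. The torsion angle O2-C1-N4-C6 moves from about 165° at the start to 57° in the transition state and to about -5° at the end. At the start the torsion angle O2-C1-N4-C7 is about 5°, at the transition state -70°, at the end about -160°. At the saddle point both groups on N4 lean toward O2, one on each face of the carbonyl plane.

Now we read the bonds at C1. At the transition state C1-N4 measures 1.42 Å; it is 1.35 Å at the start and 1.36 Å at the end. At the saddle point C1-O2 reads 1.19 Å; it is 1.21 Å at the start and 1.21 Å at the end. At the transition state C1-C3 comes to 1.55 Å; it is 1.55 Å at the start and 1.56 Å at the end.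

Then we look at N4 itself. The angle sum at N4 goes from 358° at the start to about 335° in the transition structure and to 356° at the end.

One bond further out, the phenyl-bearing carbon has its say. N4-C7 turns as well on the way. The dihedral angle C6-N4-C7-C5 runs from about -100° at the start to -55° in the transition structure and to about -90° at the end. The potential imitates ωB97M-V in def2-TZVPD.

With the three shapes on the board, we turn to the energies along this path. Numbers mean gas-phase electronic energy, counted from the starting form, unless said otherwise. The path makes a climb of 13.4 kcal/mol in electronic energy to the saddle point, and the thermal correction gives a free energy barrier of 13.5 kcal/mol at 298 K (Grimme's treatment of low modes). The path began from one starting conformer. Counted from the start, the final form is 3.0 kcal/mol higher in electronic energy. In free energy at 298 K the end lies at 2.7 kcal/mol against the start. From the end form, the saddle point stands at a barrier of 10.4 kcal/mol in electronic energy for the way back. Just one of the two paths over the top was computed.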